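`[H]/N=[C:8](/N)[O:2][CH:1]=O`

The reacting atoms C8, O2, C1 and H1 form a ring of four atoms at the transition state. In the reactant `[H]/N=[C:8](/N)[O:2][CH:1]=O` three sides of this ring are bonds as drawn. C8, the carbon that carries the imine nitrogen and the amino group, is joined to O2. O2 is joined to the formyl carbon C1. C1 in turn holds H1 and a second, doubly bonded oxygen. The fourth side, between C8 and H1, is open. The products are `[H]/N=[CH:8]/N` and `O=[C:1]=[O:2]`. Reading the two sides of the equation against each other gives the list of changes. C8-H1 forms. C1-H1 breaks. C8-O2 breaks. C1-O2 rises to a double bond, so that C1 ends between two doubly bonded oxygens and leaves as a molecule of its own, while H1 ends on the carbon that O2 has left.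

Three questions are open. Do the bonds around the ring change as one event, or one after the other? Where on the path does the transition state lie? How high is the barrier?

Two conventions are needed for the walk along the path. For the bonds, by bond order is meant the Wiberg bond order in the IAO basis. For the energies, unless something else is named, an energy here is an electronic energy at B3LYP-D3(BJ)/def2-SVP in the gas phase, and a barrier is counted from the minimum at the reactant end of the path.

The place to begin is the reactant end of the stretch, with attention to the link from C8 to O2, to the formyl hydrogen on C1 and to the open side of the ring. In the computed path, 2% into the stretch of the path in which the bonds change, the electronic energy at B3LYP-D3(BJ)/def2-SVP in the gas phase stands at 17.6 kcal/mol above the minimum at the reactant end of the path; C8-H1 is 2.17 Å long (bond order 0.00), C1-H1 is 1.13 Å long (0.88), C8-O2 is 1.57 Å long (0.78).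

The next thing to look at is the top of the profile, with the same three contacts in view: the distance from H1 to each of its two carbons, and what remains between C8 and O2. As for its position, the transition state comes at 65% of the stretch of the path in which the bonds change. At this point the optimised structure can be inspected directly: 65% into the stretch of the path in which the bonds change, the electronic energy at B3LYP-D3(BJ)/def2-SVP in the gas phase stands at 58.1 kcal/mol above the minimum at the reactant end of the path; C8-H1 is 1.69 Å long (bond order 0.19), C1-H1 is 1.25 Å long (0.62), C8-O2 is 2.18 Å long (0.17).

The question of sequence concerns the carbon-oxygen link on one side of the ring and the travelling hydrogen on the other. For the new bond to hydrogen, along the path C8-O2 changes before C8-H1. For the old bond to hydrogen, along the path C8-O2 changes before C1-H1. The midpoints place these changes on the path: C8-O2 is half changed at 38% of the stretch of the path in which the bonds change, while C1-H1 is half changed at 72% of that stretch. As for the number of events, along the path the bonds change in one stage.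

What remains is the height of the climb. The calculation finds a barrier of 58.1 kcal/mol in electronic energy above the minimum at the reactant end of the path at B3LYP-D3(BJ)/def2-SVP in the gas phase. A single-point energy on the same geometries yields a barrier of 64.4 kcal/mol in electronic energy above the minimum at the reactant end of the path at ωB97M-V/def2-TZVP//B3LYP-D3(BJ)/def2-SVP in the gas phase.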